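Let us put on the board what the forecaster had in front of it: the two structures, the bonds that change and what was asked. It had no number from the calculation, so no energy, no distance and no bond order. Here is the step as drawn: `C[N:6]([SiH3:4])[CH:9]=[O:5]>>C/[N:6]=[CH:9]/[O:5][SiH3:4]`.

As drawn, from left to right, this step is a 1,3-shift of a silyl group from nitrogen to oxygen.

We read the drawing from left to right. On the left, N6 carries three groups: a methyl group, the silyl group through Si4, and C9. C9 holds one hydrogen and is doubly bonded to O5. On the right, Si4 is bonded to O5, and N6 is doubly bonded to C9. Silicon keeps its three hydrogens on both sides, C9 keeps its hydrogen, and the methyl group stays on N6. Si4-O5 forms and Si4-N6 breaks. N6-C9 rises to a double bond, and C9-O5 drops to a single bond. The drawing tells us which bonds are involved, and it leaves open how high the climb is and what the top of that climb looks like. Those were the questions for the forecaster.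

The forecaster pictured silicon bound to both N6 and O5 on its way across. It reasoned that silicon would tolerate such a bridged arrangement readily because it can expand its coordination. The forecaster thought that the two sides would lie close in energy. It reasoned that a strong silicon-oxygen bond and a carbon-nitrogen double bond on the right would roughly pay for the silicon-nitrogen bond and the donation of the nitrogen lone pair into the carbonyl on the left. From that balance the forecaster concluded that the transition state should stand near the middle of the path. Both partial bonds to silicon were expected to be stretched beyond their normal lengths. The forecaster reasoned that oxygen would bind silicon more tightly, so the partial bond to nitrogen should be the longer of the two. The forecaster judged that this shift should cost well below a dissociative path, and it guessed one figure for that climb.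

Now we bring in the calculation. For everything that comes next on the board, unless something else is named, an energy here is an enthalpy at ωB97M-V/def2-TZVP on geometries from B3LYP-D3(BJ)/def2-SVP in the gas phase, and a barrier is counted from the reactant at its lowest located minimum. We begin with the two sides of the arrow, where the calculation arrives at a reaction energy in enthalpy between the separate, relaxed molecules of the two sides at ωB97M-V/def2-TZVP//B3LYP-D3(BJ)/def2-SVP in the gas phase that comes to 2.5 kcal/mol.

How high is the climb between them? The climb comes out as a 13.2 kcal/mol barrier in enthalpy above the reactant at its lowest located minimum at ωB97M-V/def2-TZVP//B3LYP-D3(BJ)/def2-SVP in the gas phase. The blind forecast of 26.0 kcal/mol for the barrier in enthalpy above the reactant at its lowest located minimum at ωB97M-V/def2-TZVP//B3LYP-D3(BJ)/def2-SVP in the gas phase lies 12.8 kcal/mol over the calculated value.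

Now we take the two partial bonds one at a time, and we ask what the distance does at the nitrogen end. On the nitrogen side the computed path runs through Si4-N6 measuring 1.79 Å at the reactant end of the path and Si4-N6 measuring 2.03 Å at the transition state. The forecast of 2.15 Å for Si4-N6 is 0.12 Å longer than the calculated value and counts as a hit.

What about the oxygen end, where the new bond has to appear? The oxygen side has its own pair of geometries, with Si4-O5 measuring 1.71 Å at the product end of the path and Si4-O5 measuring 1.95 Å at the transition state. The forecast of 2.02 Å for Si4-O5 is 0.07 Å longer than the calculated value and counts as a hit.

We turn from distances to electrons, and by bond order is meant the Wiberg bond order in the IAO basis, by charge the IAO charge, at B3LYP-D3(BJ)/def2-SVP. What happens to the charge on the three atoms of the shift while silicon crosses? The computed structures carry a charge of 0.74 e on Si4 at the reactant end of the path and a charge of 0.77 e on Si4 at the transition state. Beside these stand a charge of -0.43 e on N6 at the reactant end of the path and a charge of -0.34 e on N6 at the transition state. Next to them come a charge of -0.46 e on O5 at the reactant end of the path and a charge of -0.51 e on O5 at the transition state.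

The two bonds to silicon carry an Si4-O5 bond order of 0.44 and an Si4-N6 bond order of 0.46. And the bonds that silicon does not touch? The backbone shows an N6-C9 bond order of 1.58 and a C9-O5 bond order of 1.33.

That leaves the course of the change, which we can now write out. Along the path the bonds change in one stage. Si4-O5 has covered 58% of the way to its product bond order at the transition state, and Si4-N6 has covered 46% of the way to its product bond order. On average the two forming and breaking bonds stand at 52% of their change in bond order, and the calculation adds a synchronicity of 0.88 at the transition state. Concerning the place of the saddle along the path, the blind forecast that the transition state would be central holds: the transition state is central.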